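Which bonds have to be made, and which double bonds have to give way? Read the labels off the reaction as drawn: `C/[CH:1]=[N:7]/C[C:9](O)=[O:8]>>C[CH:1]1[O:8][C:9]2(O)C[N:7]21`. In this step a carbon-nitrogen bond forms, a carbon-oxygen bond forms, a carbon-nitrogen double bond becomes a single bond and a carbon-oxygen double bond becomes a single bond; the steps of its class, steps that start from one molecule, taken from two public data sets and computed anew, all share this pattern of bonds between the same elements. Of a structure only the changing bonds, and which of them have an atom in common, decide on membership; 8 non-hydrogen atoms is the largest member's size. What do you have on the left? You have one open-chain molecule, an imine joined through a methylene group to a carboxylic acid. C1 carries a methyl group and a hydrogen and is double-bonded to N7. N7 is attached to the methylene carbon, and that carbon is attached to C9, the acid carbon. C9 holds a hydroxyl group and the double bond to O8. Now take the labels in turn. C9-N7 forms, a new bond between two atoms already linked through the methylene carbon. C1-O8 forms, a new bond between the imine carbon and the carbonyl oxygen. C1-N7 drops to a single bond, and C9-O8 drops to a single bond. What is new on the right? You find two rings sharing the C9-N7 bond: a three-membered ring of C9, N7 and the methylene carbon, and a four-membered ring of C1, O8, C9 and N7. C1 now bears the methyl group, a hydrogen, O8 and N7, while C9 bears the hydroxyl group, O8, N7 and the methylene carbon. Both barriers are electronic energies in the gas phase, counted from the minimum at the reactant end of the path, on geometries from B3LYP-D3(BJ)/def2-SVP. The barrier of this step: 62.0 kcal/mol at B3LYP/def2-SVP; 61.7 kcal/mol at B3LYP-D3(BJ)/def2-SVP; the move, -0.3 kcal/mol. Its class, 36 steps computed alike, has a median of -0.1 kcal/mol for that change, with eight of ten from -0.9 kcal/mol to +0.3 kcal/mol: this step lies inside that span. A small median move, -0.1 kcal/mol: the allowance is what to mind; the barrier at B3LYP-D3(BJ)/def2-SVP of a next step computed alike is estimated by its barrier at B3LYP/def2-SVP with the class's median added, give or take 0.8 kcal/mol: it held in eight of ten or more of these steps. With nothing added this step's barriers at B3LYP/def2-SVP and at B3LYP-D3(BJ)/def2-SVP lie 0.3 kcal/mol apart; with the median added the sum reads 61.9 kcal/mol and misses by 0.2 kcal/mol: within the allowance. This step belongs to the 36 steps counted.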